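Student: In the epoxidation of isobutene by peracetic acid, what happens to each bond on the way, and where does the top of the barrier lie?

Tutor: Let us begin at the reactant end, with both molecules still as drawn. The alkene is `C[C:4](C)=[CH2:1]`, where the methylene carbon C1 is doubly bonded to C4, the carbon that carries two methyl groups. The peracid is `C[C:7](=[O:6])[O:8][OH:3]`. Its carbonyl carbon C7 holds the carbonyl oxygen O6 and the oxygen O8; O8 is bonded to the outer oxygen O3, and O3 carries the hydrogen H3. The products are the epoxide `C[C:4]1(C)[CH2:1][O:3]1`, a ring of three atoms, and the acid `C[C:7]([OH:6])=[O:8]`.

Compare the two sides and the list of changes writes itself. O3 ends up in the ring, so C1-O3 forms and C4-O3 forms. O3 leaves the peracid, so O3-O8 breaks. The hydrogen changes its oxygen: O3-H3 breaks and H3-O6 forms. C1-C4 and C7-O6 drop to single bonds, and C7-O8 rises to a double bond.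

That leaves three questions. Where on the path does the transition state lie? How high is it? Does the hydrogen move while O3 is being handed over, or at some other time?

Two conventions are needed for what comes next. On the bonds, by bond order is meant the Wiberg bond order in the IAO basis, by charge the IAO charge. On the energies, what follows is electronic energy at B3LYP-D3(BJ)/def2-SVP in the gas phase wherever nothing else is named, with each barrier counted from the complex of the two partners.

Now walk along the path. At the start of the stretch, look at how far O3 stands from the two alkene carbons, and at what holds H3: at 1% of the stretch of the path in which the bonds change the electronic energy at B3LYP-D3(BJ)/def2-SVP in the gas phase is 8.6 kcal/mol above the complex of the two partners, with C1-O3 at 2.43 Å (bond order 0.06), C4-O3 at 2.46 Å (0.05), H3-O6 at 1.74 Å (0.10), O3-H3 at 0.99 Å (0.75), O3-O8 at 1.49 Å (0.90).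

As for the position of the top, the transition state comes at 39% of the stretch of the path in which the bonds change. Its height there is a barrier in electronic energy above the complex of the two partners at B3LYP-D3(BJ)/def2-SVP in the gas phase that comes to 17.7 kcal/mol. A second method on the same geometries yields a barrier in electronic energy above the complex of the two partners at ωB97M-V/def2-TZVP//B3LYP-D3(BJ)/def2-SVP in the gas phase that comes to 26.4 kcal/mol.

Beyond the top, keep your eye on the same five contacts. Ask what is left between the two peroxide oxygens, how the two ring bonds stand, and which oxygen holds H3. The calculation shows that at 76% of the stretch of the path in which the bonds change the electronic energy at B3LYP-D3(BJ)/def2-SVP in the gas phase is 1.5 kcal/mol above the complex of the two partners, with C1-O3 at 1.66 Å (bond order 0.77), C4-O3 at 1.82 Å (0.60), H3-O6 at 1.42 Å (0.33), O3-H3 at 1.15 Å (0.52), O3-O8 at 2.18 Å (0.11).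

This brings us to your last question, the timing of the hydrogen against the transfer of the oxygen. For the peroxide bond, along the path O3-O8 changes before O3-H3. For the ring bond at the methylene carbon, along the path C1-O3 changes before H3-O6. And for the two bonds of the hydrogen itself, along the path H3-O6 and O3-H3 change together.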